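I begin with what the forecaster could see: the structures, the bonds that change, the level and the medium. It could see no number of the calculation. I write the reaction down: `CC(O)/[C:5]([OH:3])=[CH:7]/O.C[CH:6]=[CH2:4]>>CC(O)[C:5](=[O:3])[CH:7](O)[CH:6](C)[CH3:4]`. Partner A is `CC(O)/[C:5]([OH:3])=[CH:7]/O`, which bears H3, O3, C5 and C7, and partner B is `[CH2:4]=[CH:6]C`, which bears C4 and C6.

Now I read the drawing. C5 bears O3, and O3 bears H3. C5 and C7 share the double bond of partner A. C7 carries a second hydroxyl group. C5 also carries the side chain with its own hydroxyl group. In partner B, C6 bears the methyl group and C4 is the methylene end. H3 has to leave O3 and land on C4. So C4-H3 forms and O3-H3 breaks. C7-C6 forms as well. C5-O3 rises to a double bond. C7-C5 drops to a single bond. C6-C4 drops to a single bond. The reacting atoms O3, H3, C4, C6, C7 and C5 form a ring of six atoms at the transition state.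

The forecaster pictured one cyclic movement of electrons through these atoms. The forecaster reasoned that partner B carried no withdrawing group to pull electrons. It reasoned that the polarization easing the step would be weak. The forecaster guessed a figure for the barrier on those grounds. The forecaster expected the transfer of H3 to be partway at the saddle point. It guessed one length for O3-H3 and one for C4-H3. The forecaster thought that a strong release of energy would pull the saddle toward the reactant side. It reasoned that the forming carbon-carbon bond would keep the geometry in the middle of the path. The forecaster concluded that the transition state would be central.

Now the calculation, one item at a time. I fix the convention for energies: what follows is electronic energy at M06-2X/def2-TZVP on geometries from B3LYP-D3(BJ)/def2-SVP in the gas phase wherever nothing else is named, with each barrier counted from the separated molecules. How high is the climb? The barrier in electronic energy above the separated molecules in the gas phase, always with the saddle point and the minima on both sides as optimised at B3LYP-D3(BJ)/def2-SVP, comes to 22.6 kcal/mol at B3LYP-D3(BJ)/def2-SVP, 31.8 kcal/mol at ωB97M-V/def2-TZVP and 31.7 kcal/mol at M06-2X/def2-TZVP. On the height of the saddle point, the blind forecast of 32.0 kcal/mol for the barrier in electronic energy above the separated molecules at M06-2X/def2-TZVP//B3LYP-D3(BJ)/def2-SVP in the gas phase lies 0.3 kcal/mol over the calculated value and counts as a hit.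

What does the climb cost each partner? The electronic distortion energy of partner A at B3LYP-D3(BJ)/def2-SVP in the gas phase, 46.1 kcal/mol, is larger than that of partner B, 14.1 kcal/mol. For the two distorted partners, the 46.1 kcal/mol of electronic energy to distort partner A, the 14.1 kcal/mol of electronic energy to distort partner B and the electronic interaction energy of -37.6 kcal/mol between them add up to the barrier of 22.6 kcal/mol in electronic energy above the separated molecules at B3LYP-D3(BJ)/def2-SVP in the gas phase. Now the orbitals of the separated partners. The gap from the HOMO of partner B to the LUMO of partner A at B3LYP-D3(BJ)/def2-SVP, 8.0 eV, is larger than the gap from the HOMO of partner A to the LUMO of partner B at B3LYP-D3(BJ)/def2-SVP, 6.0 eV.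

Lengths come next, and I start with the bond that breaks. The path opens with an O3-H3 distance of 0.97 Å at the reactant end of the path. The saddle point has an O3-H3 distance of 1.27 Å at the transition state. The forecast of 1.22 Å for O3-H3 is 0.05 Å shorter than the calculated value and counts as a hit.

I turn to the bond that takes up H3. The product end has a C4-H3 distance of 1.10 Å at the product end of the path, and the saddle point has a C4-H3 distance of 1.34 Å at the transition state. Concerning this distance, the forecast of 1.42 Å for C4-H3 is 0.08 Å longer than the calculated value and counts as a hit.

Then the carbon-carbon bond that forms. The saddle point has a C7-C6 distance of 2.47 Å, set against a C7-C6 distance of 1.56 Å at the product end of the path.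

I look at the motion through the saddle point. The transition state has a single imaginary frequency of 1368i cm-1. O3-H3 makes up 50% of the stretching of the three forming and breaking bonds in the imaginary mode, and C4-H3 makes up 49% of the stretching of the three forming and breaking bonds in the imaginary mode. C7-C6 makes up 0% of the stretching of the three forming and breaking bonds in the imaginary mode. The path runs in one stage.

I need one more convention: by bond order is meant the Wiberg bond order in the IAO basis, by charge the IAO charge, at B3LYP-D3(BJ)/def2-SVP. Where does charge go? Partner A has given up 0.04 e of charge at the transition state, and partner B has taken up 0.04 e of charge at the transition state. On the travelling hydrogen I read a charge of 0.35 e on H3 at the reactant end of the path and a charge of 0.25 e on H3 at the transition state. C4 is the atom receiving it, with a charge of -0.32 e on C4 at the reactant end of the path and a charge of -0.42 e on C4 at the transition state.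

Now the bonds themselves. Among those that form or break, the saddle point shows C4-H3 with a bond order of 0.47, O3-H3 with a bond order of 0.40 and C7-C6 with a bond order of 0.27. The other three show C5-O3 with a bond order of 1.31, C7-C5 with a bond order of 1.43 and C6-C4 with a bond order of 1.40.

How far has each bond come? O3-H3 has made 51% of its change in bond order, and C4-H3 has made 50% of its change in bond order. C7-C6 has made 28% of its change in bond order. On average the three forming and breaking bonds stand at 43% of their change in bond order. The blind forecast that the transition state would be central holds: the saddle point is central.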